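`CC/[CH:7]=[N+:5](/C)[CH2-:3].C[C:4]#[C:8]C(F)(F)F`

One group differs between the two structures, and it stands on C7: an ethyl group in the ethyl member `CC/[CH:7]=[N+:5](/C)[CH2-:3]`, a vinyl group in the vinyl member `C=C/[CH:7]=[N+:5](/C)[CH2-:3]`. Everything else is shared, down to the partner `C[C:4]#[C:8]C(F)(F)F`, which carries a methyl group on C4 and a trifluoromethyl group on C8.

Where does C7 stand in the reaction? The ethyl case as drawn is `CC/[CH:7]=[N+:5](/C)[CH2-:3].C[C:4]#[C:8]C(F)(F)F>>CC[C@@H:7]1[N:5](C)[CH2:3][C:8](C(F)(F)F)=[C:4]1C`. C7 bonds to C4 and C3 bonds to C8, so two bonds form and a ring of five atoms closes: C7, N5, C3, C8 and C4. The group thus sits on an atom that gains a bond, and the vinyl member closes the same ring. Does the group on C7 change the barrier? Does its effect stay at the new bond on C7, or does it reach C3, two bonds away from C7?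

How high is the step? Unless something else is named, an energy here is an electronic energy at ωB97M-V/def2-TZVP on geometries from B3LYP-D3(BJ)/def2-SVP in the gas phase and a barrier is counted from the complex of the two partners. In the calculation, from the vinyl member to the ethyl member the barrier in electronic energy above the complex of the two partners at ωB97M-V/def2-TZVP//B3LYP-D3(BJ)/def2-SVP in the gas phase goes down by 1.5 kcal/mol, from 3.1 kcal/mol to 1.6 kcal/mol.

Now the transition state of each member, bond by bond, beginning at the atom that carries the group. By bond order is meant the Wiberg bond order in the IAO basis, by charge the IAO charge, at B3LYP-D3(BJ)/def2-SVP. How far has C7-C4 come, and what charges sit on the atoms around it? The two members are about the same in the share of its change in bond order that C7-C4 has made, the charge on C7, the charge on C4 and the charge on C8, all at the transition state.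

That leaves the other new bond. C3 is bonded to N5, and N5 to C7. How far has C3-C8 come? The share of its change in bond order that C3-C8 has made at the transition state of the vinyl member, 20%, is larger than that at the transition state of the ethyl member, 13%. Within the ethyl member, how do the two new bonds stand against each other? At the transition state of the ethyl member, C3-C8 and C7-C4 are about equally far along. Where on the path do the two members stand? The transition state is early in both members.

Where does the step end? The ring products are `CC[C@H]1C(C)=C(C(F)(F)F)CN1C` for the ethyl member and `C=C[C@H]1C(C)=C(C(F)(F)F)CN1C` for the vinyl member. As computed, the reaction energy in electronic energy between the minima at the two ends of the path at ωB97M-V/def2-TZVP//B3LYP-D3(BJ)/def2-SVP in the gas phase for the ethyl member, -84.7 kcal/mol, is lower than that for the vinyl member, -79.3 kcal/mol.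

One reacting atom remains, the methylene end C3. What charge does it carry at the transition state in the two members? The charge on C3 at the transition state of the ethyl member, -0.33 e, is more negative than that at the transition state of the vinyl member, -0.27 e.

Does the barrier go along with the charge on C3 in this pair?

In this pair the lower barrier in electronic energy above the complex of the two partners at ωB97M-V/def2-TZVP//B3LYP-D3(BJ)/def2-SVP in the gas phase goes with the more negative charge on C3 at the transition state.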